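What happens along the step `CC[N+:3](=[CH2:6])[O-:9].S=[C:4]=[N:5]c1ccccc1>>CC[N:3]1[CH2:6][N:5](c2ccccc2)[C:4](=S)[O:9]1`, which of the bond changes runs ahead, how high is the barrier, and where does the step end?

Start with the frontier orbitals of the two molecules: partner A is `[CH2:6]=[N+:3]([O-:9])CC`, which bears N3, C6 and O9, and partner B is `S=[C:4]=[N:5]c1ccccc1`, which bears C4 and N5. Partner A has the HOMO of partner A at -6.1 eV at B3LYP-D3(BJ)/def2-SVP and the LUMO of partner A at -0.7 eV at B3LYP-D3(BJ)/def2-SVP. Partner B has the HOMO of partner B at -6.4 eV at B3LYP-D3(BJ)/def2-SVP and the LUMO of partner B at -1.4 eV at B3LYP-D3(BJ)/def2-SVP. Which pairing of a filled with an empty orbital lies closer? The gap from the HOMO of partner A to the LUMO of partner B at B3LYP-D3(BJ)/def2-SVP, 4.7 eV, is smaller than the gap from the HOMO of partner B to the LUMO of partner A at B3LYP-D3(BJ)/def2-SVP, 5.7 eV.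

As drawn, from left to right, this step is a 1,3-dipolar cycloaddition of a nitrone to an isothiocyanate. This way round at the carbon-nitrogen double bond is one of several ways in which these two partners could add: at either double bond of the isothiocyanate group, and either way round at each; calculation alone does not settle which way such partners take in an experiment.

Now the drawn structures. In partner A, N3 carries the ethyl group and a formal positive charge; it is doubly bonded to C6 and singly bonded to O9, which carries a formal negative charge. In partner B, C4 is doubly bonded to sulfur and to N5, and N5 carries the phenyl group. Two bonds form, C6-N5 and O9-C4, and the product is a ring of five atoms in which C4 keeps its double bond to sulfur. C6-N3 and N5-C4 each drop to a single bond.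

Does the path pass through an intermediate, and which new bond has come further at the transition state? The path runs in one stage. The optimised saddle point has C6-N5 at 2.35 Å and O9-C4 at 1.66 Å at the transition state. The end of the path has C6-N5 at 1.46 Å at the product end of the path and O9-C4 at 1.36 Å. Bond orders are Wiberg bond orders in the IAO basis, at B3LYP-D3(BJ)/def2-SVP. C6-N5 stands at 21% of its change in bond order at the transition state, and O9-C4 stands at 58% of its change in bond order. Along the path C6-N5 lags behind O9-C4. Of the drawn double bonds, the saddle point has a C6-N3 bond order of 1.58 at the transition state and an N5-C4 bond order of 1.65. On average the two forming bonds stand at 39% of their change in bond order, and this is an early transition state.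

How high is the barrier to this point? Unless something else is named, barriers are counted from the complex of the two partners and given in electronic energy, in the gas phase, at ωB97M-V/def2-TZVP//B3LYP-D3(BJ)/def2-SVP. The calculation gives a barrier of 14.2 kcal/mol in electronic energy above the complex of the two partners at ωB97M-V/def2-TZVP//B3LYP-D3(BJ)/def2-SVP in the gas phase.

What does it cost to bend each partner into this shape? The electronic distortion energy of partner A at B3LYP-D3(BJ)/def2-SVP in the gas phase, 10.1 kcal/mol, is smaller than that of partner B, 27.5 kcal/mol. Set against this is an electronic interaction energy of -27.2 kcal/mol between the two distorted partners at the transition state at B3LYP-D3(BJ)/def2-SVP in the gas phase.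

Where does the step end? The path closes with a reaction energy that comes to -24.8 kcal/mol in electronic energy between the minima at the two ends of the path at ωB97M-V/def2-TZVP//B3LYP-D3(BJ)/def2-SVP in the gas phase.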